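`C[Si](C)(C)[C:8]1=[C:7](Cl)[CH2:2][S:5](=O)(=O)[CH2:3]1>>C[Si](C)(C)[C:8]([C:7](Cl)=[CH2:2])=[CH2:3].O=[S:5]=O`

C2-S5 and C3-S5 are the bonds that break, both in the same step, and no new connection between atoms is made. The starting molecule is a five-membered ring of four carbons and one sulfur, and the sulfur carries two oxygens. C7 and C8 are joined by the ring's double bond. C7 bears a chlorine and C8 bears a trimethylsilyl group, a silicon with three methyl groups. C2 and C3 are methylene carbons, each with two hydrogens: C2 sits between C7 and S5, and C3 sits between C8 and S5. S5 leaves with both its oxygens as sulfur dioxide, bonded to no carbon. C2-C7 rises to a double bond, C8-C3 rises to a double bond, and C7-C8 drops to a single bond. The other product is an open-chain diene in which C2 and C3 are now methylene ends.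

Of this reaction's class 34 reactions are computed by us and summarised on a card (the numbers of one class's reactions, counted together); each is, as drawn, a cheletropic loss of sulfur dioxide from a 3-sulfolene to a diene; these reactions all start from a 3,4-disubstituted 3-sulfolene with a chloro, methoxy, methoxycarbonyl or trifluoromethyl group on a double-bond carbon of the ring; each holds 9 to 13 non-hydrogen atoms in all. From one of the card's reactions to the next the group on the other double-bond carbon changes. A barrier counts from the minimum at the reactant end of the path; all energies are electronic, at ωB97M-V/def2-TZVP//B3LYP-D3(BJ)/def2-SVP in the gas phase. 33.9 kcal/mol is the card's median barrier, and 30.8 kcal/mol to 35.3 kcal/mol holds eight of ten of its barriers. The card checks itself: one member is left out and estimated by the median of the rest, and so each in turn; the mean miss is 1.7 kcal/mol, and 68% of the members are met within two kcal/mol. Left out in its turn, this reaction is given 33.7 kcal/mol. Computed, this reaction's barrier comes to 34.9 kcal/mol. That lies inside the span of the card's middle eight tenths. By 1.2 kcal/mol the estimate is too low: a miss smaller than the card's mean error, 1.7 kcal/mol. The two breaking bonds go by length on the card: the shorter of each reaction with the shorter ones, the longer with the longer; at the saddle point, the card has the shorter breaking bond (C2-S5 here) between 2.07 Å and 2.23 Å in eight of ten reactions and estimates 2.19 Å; calculated: 2.23 Å; the card has the longer breaking bond (C3-S5 here) between 2.36 Å and 2.42 Å in eight of ten reactions and estimates 2.40 Å; calculated: 2.40 Å.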